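`C[SiH:1](C)[CH2:4][C:3](c1cc(F)cc(F)c1)=[O:6]>>C[SiH:1](C)[O:6][C:3](c1cc(F)cc(F)c1)=[CH2:4]`

`CC(C)O[C:3](=[O:6])[CH2:4][SiH:1](C)C>>CC(C)O[C:3]([O:6][SiH:1](C)C)=[CH2:4]`

One class holds both reactions shown: taken from left to right as drawn, either one is a 1,3-shift of a silyl group from carbon to oxygen.

The single change between the two structures is the group on C3: the 3,5-difluorophenyl member carries an aromatic ring there, joined to C3 through a ring carbon, and the isopropoxy member carries an isopropoxy group, joined to C3 through its oxygen. The left-hand side of the 3,5-difluorophenyl member is a ketone: C3 bears a double bond to O6 and a single bond to the methylene carbon C4, and C4 holds the dimethylsilyl group through Si1. The left-hand side of the isopropoxy member has this chain as an ester, with O6 as its carbonyl oxygen. The right-hand side of the 3,5-difluorophenyl member is a silyl enol ether, and that of the isopropoxy member a ketene silyl acetal, in which C3 bears two oxygens. In both reactions the right-hand side has the new bond Si1-O6, and Si1-C4 is lost; C4-C3 rises to a double bond, and C3-O6 drops to a single bond. On each side the changed group sits directly on C3, an atom whose bonds change, and Si1 stands two bonds from C3.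

The same structures, those optimised at B3LYP-D3(BJ)/def2-SVP, are used at both levels; either member's reaction energy is a difference between the reactant and the product, each at its lowest located minimum: right-hand side less left-hand side; lower means further towards the negative; at 1.0 kcal/mol or less apart, two reaction energies are too close to call; what is compared throughout is the electronic reaction energy in the gas phase.

The 3,5-difluorophenyl member's reaction energy at B3LYP/def2-SVP amounts to -8.4 kcal/mol, the isopropoxy member's to 5.3 kcal/mol; the difference comes to 13.7 kcal/mol, and the lower value belongs to the 3,5-difluorophenyl member.

The 3,5-difluorophenyl member has a reaction energy of -7.3 kcal/mol at B3LYP-D3(BJ)/def2-SVP, the isopropoxy member one of 6.0 kcal/mol; the 3,5-difluorophenyl member's reaction energy is the lower of the two, by 13.3 kcal/mol.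

Subtracting the 3,5-difluorophenyl member's reaction energy from the isopropoxy member's gives the energy of a formal exchange: the isopropoxy member's reaction forwards, the 3,5-difluorophenyl member's backwards.

The shifts from B3LYP/def2-SVP to B3LYP-D3(BJ)/def2-SVP are +1.1 kcal/mol (the 3,5-difluorophenyl member) and +0.7 kcal/mol (the isopropoxy member); the difference between the two changes by 0.4 kcal/mol, from +13.7 kcal/mol to +13.3 kcal/mol.

Within the class (196 counted pairs from 185 reactions), this change of level shifts a reaction energy by 1.4 kcal/mol and the difference within a pair by 0.6 kcal/mol, median sizes; in eight pairs out of ten the difference changes by at most 1.4 kcal/mol; a lower member is named at B3LYP/def2-SVP in 156 pairs; at B3LYP-D3(BJ)/def2-SVP that member stays lower in 135, gives way in none, and the call is too close in 21; this pair is one of the pairs counted for the class.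

For a pair of the class that was not counted, the difference at B3LYP/def2-SVP is kept as the estimate at B3LYP-D3(BJ)/def2-SVP, with 1.4 kcal/mol either way covering eight cases out of ten; the ranking is kept in 135 of 156 ranked pairs; for a single reaction energy the median shift is 1.4 kcal/mol: at least twice a difference's 0.6 kcal/mol; the counts compare one setting with the other and give no verdict on either level.

This pair's own difference changes by 0.4 kcal/mol between the two settings, within the rule's 1.4 kcal/mol; and the 3,5-difluorophenyl member keeps the lower reaction energy from B3LYP/def2-SVP to B3LYP-D3(BJ)/def2-SVP.

How often such an estimate holds was counted on some computed cases of the class; for further cases it may hold less often.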